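Let us start with what stands on the board. The reactant is `[H]/N=C\C(=O)/C=C(/N)O`, with labels `[H]/N=[CH:6]\[C:5](=[O:3])/[CH:1]=[C:7](/N)O`. C5 is a carbonyl carbon, doubly bonded to O3. On one side it carries C6, the carbon of an imine group; on the other side it carries C1, which is doubly bonded to C7. C7 bears an amino group and a hydroxy group. The product is `[H]/N=[CH:6]\[C:7](N)(O)[CH:1]=[C:5]=[O:3]`. There C6 sits on C7, which keeps its amino and hydroxy groups, and C1, C5 and O3 make up a cumulated chain.

We can list the changes from the drawing. C7-C6 forms. C5-C6 breaks. C5-C1 rises to a double bond, and C7-C1 drops to a single bond. At the transition state C5, C1, C7 and C6 form a ring of four atoms, and O3 lies outside it.

What would one say with the structures alone? The forecaster reasoned that the migrating carbon would have to bridge both ends of the three-carbon unit at the same moment, and it thought that the overlap in such an arrangement would be poor. The barrier should therefore be high. The forecaster judged the reactant to be stabilised by conjugation and the product to be the costlier side, so it expected a transition state that comes late. The forecaster pictured no intermediate, since it thought that neither a free radical fragment nor an ion pair would be a minimum, and it expected a single passage. The forecaster argued that the old bond to the migrating carbon would give way ahead of the new one.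

Now we walk along the path. Two conventions before we go: unless something else is named, an energy here is an electronic energy at B3LYP-D3(BJ)/def2-SVP in the gas phase, and a barrier is counted from the minimum at the reactant end of the path, and bond orders are Wiberg bond orders in the IAO basis.

We watch the two bonds to C6 on the way up: at 25% of the stretch of the path in which the bonds change the electronic energy at B3LYP-D3(BJ)/def2-SVP in the gas phase is 55.7 kcal/mol above the minimum at the reactant end of the path, with C7-C6 at 2.27 Å (bond order 0.12), C5-C6 at 1.77 Å (0.69).

Where does the top lie? The transition state comes at 45% of the stretch of the path in which the bonds change. On the position of that top, the blind forecast that the transition state would be late does not hold: judged by how far the bond changes have come, the transition state is central.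

How high is it? The climb comes out as a barrier in electronic energy above the minimum at the reactant end of the path at B3LYP-D3(BJ)/def2-SVP in the gas phase that comes to 61.3 kcal/mol. A single-point energy on the same geometries yields a barrier in electronic energy above the minimum at the reactant end of the path at ωB97M-V/def2-TZVP//B3LYP-D3(BJ)/def2-SVP in the gas phase that comes to 63.2 kcal/mol. As to the height, the blind forecast of 45.0 kcal/mol for the barrier in electronic energy above the minimum at the reactant end of the path at B3LYP-D3(BJ)/def2-SVP in the gas phase came out 16.3 kcal/mol too low.

What about the sequence of the two bonds to C6? C5-C6 is half changed at 42% of the stretch of the path in which the bonds change, and C7-C6 is half changed at 55% of that stretch. The blind forecast that C5-C6 would change before C7-C6 along the path has the numbers leaning in its favour: they put C5-C6 ahead, though not by enough on every measure for a firm call.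

Does anything interrupt the passage between the two ends? Concerning the form of the path, the forecast that the path would run in one stage holds: the path runs in one stage.

We finish on the far side, where C6 has arrived at its new neighbour: at 100% of the stretch of the path in which the bonds change the electronic energy at B3LYP-D3(BJ)/def2-SVP in the gas phase is 29.2 kcal/mol above the minimum at the reactant end of the path, with C7-C6 at 1.66 Å (bond order 0.86), C5-C6 at 2.34 Å (0.04).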